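`C[Si](C)(C)/[CH:7]=[CH:8]/[CH2:4][B:6](Cl)Cl>>C[Si](C)(C)[C@H:7]([CH:8]=[CH2:4])[B:6](Cl)Cl`

`FC(F)(F)c1cccc(/[CH:7]=[CH:8]/[CH2:4][B:6](Cl)Cl)c1>>FC(F)(F)c1cccc([C@@H:7]([CH:8]=[CH2:4])[B:6](Cl)Cl)c1`

The two reactions shown share their class: either one, taken from left to right as drawn, is a 1,3-borotropic shift of an allylboron compound.

The single change between the two structures is the group on C7: a trimethylsilyl group in the trimethylsilyl member, a 3-(trifluoromethyl)phenyl group in the 3-(trifluoromethyl)phenyl member. On the left-hand side of each reaction stands a chain of C7, C8 and C4 with a double bond between C7 and C8, and with boron, B6, carrying two chlorine atoms, attached to the methylene carbon C4. On the right-hand side stands an isomer of that compound, in which B6 and its two chlorine atoms are attached to C7 and the chain ends in a terminal methylene at C4. The same bonds change in both members. The right-hand side has the new bond B6-C7, and the bond B6-C4 is lost. C4-C8 rises to a double bond, and C8-C7 drops to a single bond. The varied group sits directly on C7, an atom whose bonds change, on both sides of each reaction. On the left-hand side, C8 lies between C7 and C4, the carbon that bears boron; on the right-hand side, the group and B6 share C7. The group is attached through silicon in the trimethylsilyl member and through a ring carbon in the 3-(trifluoromethyl)phenyl member, where the trifluoromethyl group stands further off, meta to that ring carbon.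

What is compared throughout is the electronic reaction energy at B3LYP-D3(BJ)/def2-SVP; two reaction energies within 1.0 kcal/mol of each other are too close to call; otherwise the more negative one is named as the lower; the structures of reactants and products were optimised once, in the gas phase, and both media use them; for both members the reaction energy is taken between the reactant and the product, each at its lowest located minimum, right-hand side less left-hand side.

In the gas phase the trimethylsilyl member shows a reaction energy of -5.6 kcal/mol, the 3-(trifluoromethyl)phenyl member one of 6.0 kcal/mol; the trimethylsilyl member's reaction energy is the lower of the two, by 11.6 kcal/mol.

For the reaction energy in a conductor-like polarizable continuum model of acetonitrile the calculation returns -5.9 kcal/mol for the trimethylsilyl member and 6.3 kcal/mol for the 3-(trifluoromethyl)phenyl member, so that the trimethylsilyl member lies 12.2 kcal/mol lower.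

Subtracting the trimethylsilyl member's reaction energy from the 3-(trifluoromethyl)phenyl member's gives the energy of a formal exchange: the 3-(trifluoromethyl)phenyl member's reaction forwards, the trimethylsilyl member's backwards.

From the gas phase to the conductor-like model of acetonitrile, -0.3 kcal/mol is the shift of the trimethylsilyl member's reaction energy and +0.3 kcal/mol that of the 3-(trifluoromethyl)phenyl member's: the difference goes from +11.6 kcal/mol to +12.2 kcal/mol, a change of 0.6 kcal/mol.

From 89 reactions of this class 88 pairs were formed and counted: a reaction energy shifts by 0.3 kcal/mol in the median, a difference by 0.4 kcal/mol (sizes only); eight in ten differences change by 0.7 kcal/mol at most; ranking is possible in the gas phase for 69 pairs: in the conductor-like model of acetonitrile the ranking comes out the same in 68, opposite in none, too close to call in 1; this pair was itself counted.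

For one more pair from the class, carry the difference in the gas phase over unchanged; eight times out of ten the difference in the conductor-like model of acetonitrile lies within 0.7 kcal/mol of that; of the 69 ranked pairs the ranking survives in 68; here the difference is no steadier than a single reaction energy, whose median shift is 0.3 kcal/mol against 0.4 kcal/mol; the counts compare one setting with the other and give no verdict on the continuum model.

In this pair the difference changes by 0.6 kcal/mol, within the rule's 0.7 kcal/mol; in the gas phase as in the conductor-like model of acetonitrile, the lower reaction energy belongs to the trimethylsilyl member.

How often such an estimate holds was counted on some computed cases of the class; for further cases it may hold less often.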